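Start with what sits at the reacting atoms in `COC(=O)c1ccc(/[N:4]=[C:5](\C)[N-:9][N+:8]#[C:1]C)cc1>>COC(=O)c1ccc(-[n:4]2[c:1](C)[n:8][n:9][c:5]2C)cc1`. The step drawn here, read from left to right, is a ring closure of an N-imidoyl nitrile imine to a 4H-1,2,4-triazole. C1 carries a methyl group and is triply bonded to N8, and N8 has the formal plus charge. N9 has the formal minus charge and is bonded to N8 on one side and to C5 on the other. C5 carries the second methyl group and is double-bonded to N4. N4 carries the aryl group, a benzene ring with a methyl ester group in the para position. The reactant is neutral overall, and its reacting atoms make an open chain, N4, C5, N9, N8, C1, with N4 and C1 as the two ends. The one bond that forms is C1-N4, which joins those two ends. C5-N4 drops to a single bond. N9-C5 rises to a double bond. C1-N8, triple in the reactant, is a double bond in the Kekulé drawing of the product. The product holds a new five-membered ring of three nitrogens and two carbons. In that ring N4 stands between C1 and C5 and bears the aryl group, each carbon bears its methyl group, and the formal charges on N8 and N9 are gone.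

Barriers from the reactant at its lowest located minimum, in electronic energy, in the gas phase, on geometries optimised at B3LYP-D3(BJ)/def2-SVP. From B3LYP-D3(BJ)/def2-SVP to B3LYP-D3(BJ)/def2-TZVP this step's barrier goes from 5.3 kcal/mol to 5.1 kcal/mol: by -0.2 kcal/mol. In its class 65 steps are computed alike, median move -0.2 kcal/mol; eight of ten are found in the span from -0.5 kcal/mol to +0.2 kcal/mol: this step lies inside that span. In the median the class hardly moves, by -0.2 kcal/mol: what matters is the allowance; what carries over to a next step computed alike is the barrier at B3LYP-D3(BJ)/def2-SVP plus the class's median, with an allowance of 0.4 kcal/mol, as an estimate of the barrier at B3LYP-D3(BJ)/def2-TZVP: no fewer than eight of ten counted steps lay within the allowance. Left as it stands, this step's 5.3 kcal/mol at B3LYP-D3(BJ)/def2-SVP lies 0.2 kcal/mol from its barrier at B3LYP-D3(BJ)/def2-TZVP; after the median is added the sum, 5.1 kcal/mol, stands 0.0 kcal/mol away, within the allowance. This step belongs to the 65 steps counted.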